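`C[n:8]1[n:9][n:6][c:7](-c2ccccc2-c2cc(F)cc(F)c2)[n:1]1`

Notes on this one, straight from the drawing: a methyl group sits on N8, and C7 carries a phenyl ring whose ortho carbon bears a second phenyl ring with fluorine at both meta positions. N1, N9 and N6 carry no substituent. Full reaction, with labels: `C[n:8]1[n:9][n:6][c:7](-c2ccccc2-c2cc(F)cc(F)c2)[n:1]1>>C[N-:8][N+:1]#[C:7]c1ccccc1-c1cc(F)cc(F)c1.[N:9]#[N:6]`. As drawn, from left to right, this step is a loss of dinitrogen from a 2-substituted tetrazole to a nitrile imine.

The left side is one molecule, `C[n:8]1[n:9][n:6][c:7](-c2ccccc2-c2cc(F)cc(F)c2)[n:1]1`, built around a five-membered ring of four nitrogens and one carbon, with no formal charges drawn. The right side is two molecules. One is the nitrile imine `C[N-:8][N+:1]#[C:7]c1ccccc1-c1cc(F)cc(F)c1`, an open chain in which N8 carries the formal negative charge and N1 the formal positive charge, on adjacent atoms, and the molecule is neutral overall. The other is dinitrogen, `[N:9]#[N:6]`, made of N9 and N6.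

Two bonds break: C7-N6 and N8-N9. These are the two ring bonds that tie the N9-N6 unit to the rest of the ring, and with both gone the ring is open. No pair of atoms that stood apart on the left is joined on the right, so the drawing has no new connection. What is new on the product side is the drawn multiplicity: C7-N1 is a triple bond, and N9-N6 is a triple bond as well. Counting neighbours, C7 has three on the left and two on the right, and N8 has three and two as well. N9 and N6 each start with two neighbours and end with one, each other.

For both reaction energies the reactant side's energy is taken off the product side's: a difference between the separate, relaxed molecules of the two sides; the geometries, the harmonic frequencies and the energies all come from one level, B3LYP-D3(BJ)/def2-SVP in the gas phase; in this class one molecule becomes two. For this step the calculation gives a reaction energy of 24.0 kcal/mol in electronic energy and of 18.9 kcal/mol with zero-point energy: its correction is -5.1 kcal/mol. Every vibration keeps some energy even at absolute zero, its zero-point energy; two molecules made from one have fewer vibrations together than the one had. Across all classes, over 8,144 computed steps in which one molecule becomes two (none larger than 24 non-hydrogen atoms), the middle one of the corrections is -3.8 kcal/mol; four in five stay between -5.0 kcal/mol and -2.4 kcal/mol; for any such step of a class not counted here: take 3.8 kcal/mol off its electronic reaction energy; margin 1.4 kcal/mol. For the 274 steps counted in this class alone the correction has a median of -5.2 kcal/mol and spans -5.4 kcal/mol to -4.8 kcal/mol in four cases of five; this step lies inside that range. The finer rule puts the reaction energy with zero-point energy of a further step of the class at its electronic reaction energy less 5.2 kcal/mol, margin 0.4 kcal/mol, that range's farthest reach from its median; a margin here is on the correction alone, not on the reaction energy's own accuracy. On this step the coarser rule gives 20.2 kcal/mol against 18.9 kcal/mol computed: 1.3 kcal/mol apart, inside the coarser rule's margin of 1.4 kcal/mol. By the class's median, 24.0 kcal/mol less 5.2 kcal/mol, the estimate for this step is 18.8 kcal/mol: a gap of 0.1 kcal/mol to the computed 18.9 kcal/mol, inside the class's margin of 0.4 kcal/mol; the nearer estimate is the class's.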